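Student: My notes quote several barriers for one saddle point, so which number is the barrier?

Tutor: Begin with the molecules themselves: `c1ccc([N+:1](=[CH2:7])[O-:3])cc1.C/[CH:2]=[CH:6]/[N+](=O)[O-]>>C[C@H:2]1[O:3][N:1](c2ccccc2)[CH2:7][C@@H:6]1[N+](=O)[O-]`. In one partner a phenyl ring sits on N1, which also carries O3 and the methylene end C7. N1 bears a formal positive charge and O3 a formal negative charge. In the other partner a methyl group sits on C2 and a nitro group on C6.

The step drawn here, read from left to right, is a 1,3-dipolar cycloaddition of a nitrone to an alkene.

Two new bonds form, C7-C6 and O3-C2. C7-N1 drops to a single bond, and C6-C2 drops to a single bond. The product holds a five-membered ring of C2, O3, N1, C7 and C6. At the transition state the reacting atoms form a ring of five atoms, in the endo shape.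

Now to your question, which splits in two. What kind of energy is being quoted? And from which starting point is it counted? Each number in your notes needs both labels attached.

Let us fix a reference: unless something else is named, an energy here is an electronic energy at ωB97M-V/def2-TZVP on geometries from B3LYP-D3(BJ)/def2-SVP in the gas phase and a barrier is counted from the separated molecules. For this saddle point the calculation gives a barrier that comes to 2.7 kcal/mol in electronic energy above the separated molecules at ωB97M-V/def2-TZVP//B3LYP-D3(BJ)/def2-SVP in the gas phase.

Now walk along the kinds of energy, keeping the same zero. Next in line stands a barrier that comes to 4.3 kcal/mol in electronic energy with zero-point energy above the separated molecules at ωB97M-V/def2-TZVP//B3LYP-D3(BJ)/def2-SVP in the gas phase.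

The enthalpy of activation is the heat taken up at constant pressure in going from the starting molecules to the transition state. For this step the computed value is a barrier that comes to 3.7 kcal/mol in enthalpy above the separated molecules at ωB97M-V/def2-TZVP//B3LYP-D3(BJ)/def2-SVP in the gas phase.

Free energy brings a barrier that comes to 17.5 kcal/mol in free energy (harmonic, 1 atm) above the separated molecules at ωB97M-V/def2-TZVP//B3LYP-D3(BJ)/def2-SVP in the gas phase. The treatment of the low modes comes next, with a barrier that comes to 18.3 kcal/mol in free energy (low modes after Grimme, 1 atm) above the separated molecules at ωB97M-V/def2-TZVP//B3LYP-D3(BJ)/def2-SVP in the gas phase. The standard state is the last thing to change, and here the step has a barrier that comes to 15.6 kcal/mol in free energy (harmonic, 1 M) above the separated molecules at ωB97M-V/def2-TZVP//B3LYP-D3(BJ)/def2-SVP in the gas phase. With the low modes treated after Grimme, the same change of standard state gives a barrier that comes to 16.4 kcal/mol in free energy (low modes after Grimme, 1 M) above the separated molecules at ωB97M-V/def2-TZVP//B3LYP-D3(BJ)/def2-SVP in the gas phase.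

Now the second label. The two partners also form a complex, which is the minimum at the reactant end of the path. Starting the count there, the calculation has a barrier that comes to 10.7 kcal/mol in electronic energy above the complex of the two partners at ωB97M-V/def2-TZVP//B3LYP-D3(BJ)/def2-SVP in the gas phase. The same zero in free energy gives a barrier that comes to 13.2 kcal/mol in free energy (low modes after Grimme, 1 atm) above the complex of the two partners at ωB97M-V/def2-TZVP//B3LYP-D3(BJ)/def2-SVP in the gas phase.

How far apart do the two zeros lie? Counted from the complex of the two partners the barrier in electronic energy at B3LYP-D3(BJ)/def2-SVP in the gas phase is 10.6 kcal/mol higher than counted from the separated molecules. The depth of the complex is no sharp number here: in a double-zeta basis close partners borrow each other's basis functions, and that lowers both the complex and the transition state by a few kcal/mol against the separated molecules.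

What remains is where the step leads. The path has a reaction energy of -26.5 kcal/mol in electronic energy between the minima at the two ends of the path at B3LYP-D3(BJ)/def2-SVP in the gas phase. It also has a reaction energy of -32.0 kcal/mol in electronic energy between the minima at the two ends of the path at ωB97M-V/def2-TZVP//B3LYP-D3(BJ)/def2-SVP in the gas phase.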